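What can be read off the drawing before anything is computed? `F/[CH:2]=[CH:4]/[CH:9]=[CH2:7]` carries a fluorine on C2, one end of its four-carbon chain, and C7 at the other end is a plain methylene end. `CC(=O)OC[CH:3]=[O:8]` has the carbon-oxygen double bond C3-O8, and C3 bears the acetoxymethyl group.

Which atoms can meet? C3 can go to either end of the chain, and O8 then takes the other. On the meta paths, drawn as `F/[CH:2]=[CH:4]/[CH:9]=[CH2:7].CC(=O)OC[CH:3]=[O:8]>>CC(=O)OC[C@H:3]1[CH2:7][CH:9]=[CH:4][C@H:2](F)[O:8]1`, C7-C3 forms and C2-O8 forms, which closes a six-membered ring with fluorine and oxygen on the same carbon, C2. The ortho paths join the atoms the other way round, as in `F/[CH:2]=[CH:4]/[CH:9]=[CH2:7].CC(=O)OC[CH:3]=[O:8]>>CC(=O)OC[C@H:3]1[C@H:2](F)[CH:4]=[CH:9][CH2:7][O:8]1`: C2-C3 forms and C7-O8 forms, and the fluorine-bearing C2 comes to stand next to C3 with its acetoxymethyl group. Either way C3-O8, C2-C4 and C7-C9 drop to single bonds, and C4-C9 rises to a double bond. Each way round also comes in two shapes, exo and endo, named by the acetoxymethyl group, which gives four paths: exo meta, endo meta, exo ortho and endo ortho.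

What might one forecast from the structures alone? The forecaster reasoned that the lone pairs of the fluorine would push electron density along the chain toward C7. It reasoned that the meta paths would match C7 with the electrophilic end C3 and would put O8 on C2. The forecaster expected that the ortho paths would have clearly higher barriers, since they would reverse this matching and bring the fluorine next to the acetoxymethyl group. The forecaster thought that the exo path would have the lower barrier in each pair, since the acetoxymethyl group would stay away from the diene carbons. The forecaster expected that the endo ortho path would have the highest barrier of all, with the substituent and the fluorine cis on neighbouring carbons.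

Unless something else is named, an energy here is an electronic energy at ωB97M-V/def2-TZVP on geometries from B3LYP-D3(BJ)/def2-SVP in the gas phase and a barrier is counted from the separated molecules. The blind forecast that the barriers would rise in the order the exo meta path, the endo meta path, the exo ortho path and the endo ortho path does not hold: in rising order of the barrier in electronic energy above the separated molecules at ωB97M-V/def2-TZVP//B3LYP-D3(BJ)/def2-SVP in the gas phase: the endo meta path, 19.8 kcal/mol; the exo meta path, 21.0 kcal/mol; the endo ortho path, 24.1 kcal/mol; the exo ortho path, 26.1 kcal/mol.

What separates the two meta paths, which make the same bonds? The barrier in electronic energy above the separated molecules at ωB97M-V/def2-TZVP//B3LYP-D3(BJ)/def2-SVP in the gas phase of the exo meta path lies 1.2 kcal/mol above that of the endo meta path. The endo meta path is favoured over the exo meta path, of the paths computed. And what separates the two endo paths, which make different bonds? The barrier in electronic energy above the separated molecules at ωB97M-V/def2-TZVP//B3LYP-D3(BJ)/def2-SVP in the gas phase of the endo ortho path lies 4.3 kcal/mol above that of the endo meta path.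

What do the saddle points themselves look like? On each of the four paths the reacting atoms form a ring of six atoms. How long are the forming bonds in the meta pair? The optimised structure has 2.04 Å for C7-C3 and 2.06 Å for C2-O8 at the transition state of the exo meta path. Its partner has 2.04 Å for C7-C3 and 2.07 Å for C2-O8 at the transition state of the endo meta path.

One convention is needed before going further: the charges are IAO charges and the bond orders are of Wiberg's kind, in the IAO basis, at B3LYP-D3(BJ)/def2-SVP. Which of the two bonds has come how far? At the transition state of the exo meta path, C7-C3 is further along than C2-O8, and at the transition state of the endo meta path, C2-O8 is less advanced than C7-C3. Where on the path do these two stand? The transition state of the exo meta path is early, and the transition state of the endo meta path is early.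

The ortho pair needs the same questions. The optimised geometries have 2.10 Å for C2-C3 and 2.01 Å for C7-O8 at the transition state of the exo ortho path, and then 2.04 Å for C2-C3 and 2.03 Å for C7-O8 at the transition state of the endo ortho path. As for their place on the path, the transition state of the exo ortho path is central, and the transition state of the endo ortho path is central.

What charge do the chain ends carry? The calculation places -0.31 e on C7 at the transition state of the exo meta path and 0.29 e on C2. Across the fork it places -0.13 e on C7 at the transition state of the exo ortho path and 0.12 e on C2.

And the oxygen, which closes a bond on every path? The meta structures carry -0.46 e on O8 at the transition state of the exo meta path and -0.47 e on O8 at the transition state of the endo meta path. The ortho structures carry -0.43 e on O8 at the transition state of the exo ortho path and -0.44 e on O8 at the transition state of the endo ortho path.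

Does the charge on O8 go along with the barrier here?

Among the four paths, in every pair that differs in both, the lower barrier in electronic energy above the separated molecules at ωB97M-V/def2-TZVP//B3LYP-D3(BJ)/def2-SVP in the gas phase goes with the more negative charge on O8 at the transition state; in three further pairs the barrier differs though that charge does not.

Now the reaction energies. In rising order of the reaction energy in electronic energy between the separate, relaxed molecules of the two sides at ωB97M-V/def2-TZVP//B3LYP-D3(BJ)/def2-SVP in the gas phase: the exo meta path, -37.4 kcal/mol, and the endo meta path, -36.6 kcal/mol, about the same; the exo ortho path, -28.9 kcal/mol, and the endo ortho path, -28.4 kcal/mol, about the same.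

Does the reaction energy go along with the barrier here?

Among the four paths, in every pair that differs in both, the lower barrier in electronic energy above the separated molecules at ωB97M-V/def2-TZVP//B3LYP-D3(BJ)/def2-SVP in the gas phase goes with the lower reaction energy between the separate, relaxed molecules of the two sides; in two further pairs the barrier differs though the reaction energy does not.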